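`CC(=O)O[C:1]([CH:5]=[CH2:9])=[CH2:6].N#C[C:2]#[C:3]C#N>>CC(=O)O[C:1]1=[CH:5][CH2:9][C:2](C#N)=[C:3](C#N)[CH2:6]1`

`C1CC1[C:1]([CH:5]=[CH2:9])=[CH2:6].N#C[C:2]#[C:3]C#N>>N#C[C:2]1=[C:3](C#N)[CH2:6][C:1](C2CC2)=[CH:5][CH2:9]1`

Taken from left to right as drawn, each of the two reactions is a Diels-Alder reaction with an alkyne as the dienophile.

The acetoxy member and the cyclopropyl member start from the same alkyne, with a cyano group on each of C2 and C3, and both use the same four-carbon diene chain, C6, C1, C5, C9, with its double bonds at C1-C6 and C9-C5. On the left-hand side of each reaction stand these two separate molecules; on the right-hand side stands one molecule, a six-membered ring made of C1, C5, C9, C2, C3 and C6. The bond changes are the same for both members. C9-C2 forms and C6-C3 forms, closing the ring. C1-C6 drops to a single bond. C9-C5 drops to a single bond. C5-C1 rises to a double bond. C2-C3 drops from a triple to a double bond. The one group that is changed is the group on C1: the acetoxy member carries an acetoxy group, bound to C1 through oxygen, and the cyclopropyl member a cyclopropyl ring, bound to C1 through one of its carbons. That group sits on C1 on both sides. C1 is an atom whose bonds change, and it stands next to C6, one end of a new bond, while neither new bond ends on C1 itself.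

What is compared throughout is the electronic reaction energy in the gas phase; a reaction energy is, for both members, the difference between the separate, relaxed molecules of the two sides, left-hand side subtracted from right-hand side; reaction energies are ranked with their signs, the more negative being the lower, and not ranked at 1.0 kcal/mol or less apart; the four numbers rest on the structures optimised at B3LYP-D3(BJ)/def2-SVP.

The acetoxy member has a reaction energy of -67.7 kcal/mol at B3LYP-D3(BJ)/def2-SVP, the cyclopropyl member one of -68.9 kcal/mol; the difference comes to 1.2 kcal/mol, and the lower value belongs to the cyclopropyl member.

The reaction energies at ωB97M-V/def2-TZVP are -72.6 kcal/mol (the acetoxy member) and -72.6 kcal/mol (the cyclopropyl member); the two are the same to the tenth: too close to call.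

On paper, the cyclopropyl member's reaction forwards and the acetoxy member's backwards add up to an exchange, whose energy is the cyclopropyl member's reaction energy less the acetoxy member's.

The acetoxy member's reaction energy shifts by -4.9 kcal/mol between B3LYP-D3(BJ)/def2-SVP and ωB97M-V/def2-TZVP; the cyclopropyl member's shifts by -3.7 kcal/mol; that takes the difference from -1.2 kcal/mol to 0.0 kcal/mol: a change of 1.2 kcal/mol.

In this class, where 112 pairs of 157 reactions are counted, signs aside, the median is 2.5 kcal/mol for a reaction energy's shift and 0.5 kcal/mol for a difference's change, and 1.4 kcal/mol bounds the change in eight pairs out of ten; ranking is possible at B3LYP-D3(BJ)/def2-SVP for 92 pairs: at ωB97M-V/def2-TZVP the ranking comes out the same in 81, opposite in none, too close to call in 11; this pair is one of the pairs counted for the class.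

Looking ahead to the next pair of this class, take the difference as it stands at B3LYP-D3(BJ)/def2-SVP and use that value at ωB97M-V/def2-TZVP: eight pairs out of ten stay within 1.4 kcal/mol; the ranking is kept in 81 of 92 ranked pairs; single reaction energies are shifted at least twice as much, 2.5 kcal/mol against 0.5 kcal/mol in the median; whether either level is right in itself, these counts do not say.

The rule, applied to this pair, misses by 1.2 kcal/mol, within the 1.4 kcal/mol allowed; the cyclopropyl member lies lower at B3LYP-D3(BJ)/def2-SVP, while at ωB97M-V/def2-TZVP no lower member can be named.

How often such an estimate holds was counted on some computed cases of the class; for further cases it may hold less often.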